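The reactant `C=[C:9]=[C:4](C)[C:1](N)(O)[NH2:6]` has an allene whose central carbon is C9. Next to it stands C4, which bears a methyl group and the saturated carbon C1. On C1 sit three heteroatom groups: the amino nitrogen N6, a second amino group and a hydroxyl group. In the product `C=[C:9](/[C:4](C)=[C:1](/N)O)[NH2:6]` the nitrogen N6 stands on C9.

Which bonds must change? C9-N6 forms and C1-N6 breaks. C4-C9 drops to a single bond, and C1-C4 rises to a double bond. The atoms C1, C4, C9 and N6 make up a ring of four atoms at the transition state.

What would one expect from the structures alone? The forecaster reasoned that the lone pairs of the two groups remaining on C1 would push into the departing bond, so that C1 could let N6 go with its developing positive charge stabilised. It thus expected the bond at C1 to stretch and break ahead of any bond making at C9, with N6 swinging over only afterwards. The forecaster reasoned that a separated ion pair would be no minimum in the gas phase, so the path should pass a single transition state in a breaking segment and a making segment. The transition state was expected to be central. For the height, the forecaster thought that the help from the groups on C1 would bring the barrier below that of an unassisted shift of this kind.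

Two conventions are needed for the walk along the path. For the bonds, bond orders are Wiberg bond orders in the IAO basis and charges are IAO charges. For the energies, what follows is electronic energy at B3LYP-D3(BJ)/def2-SVP in the gas phase wherever nothing else is named, with each barrier counted from the minimum at the reactant end of the path.

Where do the two bonds to N6 stand on the way up? The thing to watch is the distance from N6 to each of its two carbon partners: 25% into the stretch of the path in which the bonds change, the electronic energy at B3LYP-D3(BJ)/def2-SVP in the gas phase stands at 37.1 kcal/mol above the minimum at the reactant end of the path; C9-N6 is 1.94 Å long (bond order 0.34), C1-N6 is 1.54 Å long (0.86).

Where does the top of the path lie? The calculation finds that the transition state lies at 34% of the stretch of the path in which the bonds change. On the placement: the blind forecast that the transition state would be central does not hold: judged by how far the bond changes have come, the transition state is early.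

How high is that top? The calculation gives a 40.3 kcal/mol barrier in electronic energy above the minimum at the reactant end of the path at B3LYP-D3(BJ)/def2-SVP in the gas phase. A second functional on the same geometry gives a 43.2 kcal/mol barrier in electronic energy above the minimum at the reactant end of the path at ωB97M-V/def2-TZVP//B3LYP-D3(BJ)/def2-SVP in the gas phase. On the height: the blind forecast of 33.0 kcal/mol for the barrier in electronic energy above the minimum at the reactant end of the path at B3LYP-D3(BJ)/def2-SVP in the gas phase came out 7.3 kcal/mol too low.

What remains to be done beyond the top? Here the old link of N6 to C1 is the one to look at, beside the new link to C9: 76% into the stretch of the path in which the bonds change, the electronic energy at B3LYP-D3(BJ)/def2-SVP in the gas phase stands at 25.6 kcal/mol above the minimum at the reactant end of the path; C9-N6 is 1.48 Å long (bond order 0.96), C1-N6 is 2.02 Å long (0.31).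

In what sequence do the two bonds to nitrogen change? At the top itself, C9-N6 is further along than C1-N6 at the transition state. Over the whole stretch the calculation finds that C9-N6 reaches half of its change at 32% of the stretch of the path in which the bonds change, whereas C1-N6 reaches half of its change at 63% of that stretch. On the sequence: the blind forecast that C1-N6 would change before C9-N6 along the path does not hold: along the path C1-N6 lags behind C9-N6.

Does the molecule rest anywhere between the two events? On the form of the path: the forecast that the path would run in two stages holds: the path runs in two stages through a single transition state, with no minimum between them.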